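`COC(OC)[C:8](=[C:2]=[O:3])[C:6](C)=[O:5].FC(F)(F)[CH:1]=[O:10]>>COC(OC)[C:8]1=[C:6](C)[O:5][C@@H:1](C(F)(F)F)[O:10][C:2]1=[O:3]`

`COC(OC)[C:8](=[C:2]=[O:3])[C:6](C)=[O:5].[CH2:1]=[O:10]>>COC(OC)[C:8]1=[C:6](C)[O:5][CH2:1][O:10][C:2]1=[O:3]`

One class holds both reactions shown: taken from left to right as drawn, either one is a [4+2] cycloaddition of an alpha-oxoketene with a carbonyl compound to a 1,3-dioxin-4-one.

The trifluoromethyl member and the hydrogen member share one molecule on the left-hand side, the alpha-oxoketene. In it, C8 carries a dimethoxymethyl group, is double-bonded to C2, and is single-bonded to C6. C2 is double-bonded to O3, and C6 bears a methyl group and a double bond to O5. The second molecule on the left-hand side is a carbonyl compound with a double bond between C1 and O10: trifluoroacetaldehyde in the trifluoromethyl member, formaldehyde in the hydrogen member. The right-hand side of each reaction is one molecule with a six-membered ring. That ring contains C8, C6, O5, C1, O10 and C2. Two bonds are new on the right-hand side in both members: O5-C1 forms and C2-O10 forms. C6-C8 rises to a double bond. O5-C6, C8-C2 and C1-O10 each drop to a single bond. The one group that is changed stands on C1, an atom whose bonds change. C1 carries a trifluoromethyl group in the trifluoromethyl member and a hydrogen atom in its place in the hydrogen member, besides the hydrogen atom that both members have there. On the right-hand side the group is still directly on C1, the ring atom bonded to both O5 and O10.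

Reaction energies are ranked with their signs, the more negative being the lower, and not ranked at 1.0 kcal/mol or less apart; the reaction energies compared are electronic ones, for the gas phase; structures are not part of the comparison: reactants and products are those optimised at B3LYP-D3(BJ)/def2-SVP for both levels; a reaction energy is, for both members, the difference between the separate, relaxed molecules of the two sides, left-hand side subtracted from right-hand side.

For the reaction energy at B3LYP/def2-SVP the calculation returns -30.9 kcal/mol for the trifluoromethyl member and -32.6 kcal/mol for the hydrogen member: the hydrogen member is lower in reaction energy by 1.7 kcal/mol.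

At B3LYP-D3(BJ)/def2-SVP the reaction energy of the trifluoromethyl member is -36.0 kcal/mol and that of the hydrogen member -36.7 kcal/mol: a difference of 0.7 kcal/mol, too close to call.

The hydrogen member's reaction energy less the trifluoromethyl member's equals the energy of an exchange on paper, in which the hydrogen member's reaction runs forwards and the trifluoromethyl member's backwards.

The trifluoromethyl member's reaction energy shifts by -5.1 kcal/mol between B3LYP/def2-SVP and B3LYP-D3(BJ)/def2-SVP; the hydrogen member's shifts by -4.1 kcal/mol; with its sign, the difference is -1.7 kcal/mol before and -0.7 kcal/mol after the change, 1.0 kcal/mol apart.

For 828 counted pairs from 470 reactions of the class, the median shift of a reaction energy is 5.6 kcal/mol in size, the median change of a difference 0.5 kcal/mol; eight in ten differences change by 1.1 kcal/mol or less; a lower member can be named at B3LYP/def2-SVP in 572 pairs: at B3LYP-D3(BJ)/def2-SVP the same member is lower in 503, the other in 1, and the call is too close in 68; this pair is one of the pairs counted for the class.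

If a further pair from the class is to be judged, carry the difference at B3LYP/def2-SVP over unchanged; eight times out of ten the difference at B3LYP-D3(BJ)/def2-SVP lies within 1.1 kcal/mol of that; of the 572 ranked pairs the ranking survives in 503; one reaction energy alone shifts by 5.6 kcal/mol in the median, at least double the 0.5 kcal/mol of a difference; the counts compare one setting with the other and give no verdict on either level.

For this pair the rule is off by 1.0 kcal/mol, a miss within the 1.1 kcal/mol that covers eight pairs in ten; and a ranking is possible at B3LYP/def2-SVP (the hydrogen member lower) but not at B3LYP-D3(BJ)/def2-SVP.

How often such an estimate holds was counted on some computed cases of the class; for further cases it may hold less often.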